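In `[CH:2]#[N+:3][NH-:1].CO[C:4](C)=[CH2:9]>>CO[C@@:4]1(C)[NH:1][N:3]=[CH:2][CH2:9]1`, C2 and N1 each bear one hydrogen and N3 bears none, while C4 bears a methoxy group and a methyl group and C9 bears two hydrogens.

The step drawn here, read from left to right, is a 1,3-dipolar cycloaddition of a nitrile imine to an alkene.

What is the nitrile imine as drawn? In `[CH:2]#[N+:3][NH-:1]` three heavy atoms stand in a chain, with N3 in the middle. A triple bond joins C2 to N3, and a single bond joins N3 to N1. The formal charges stand on the two nitrogens: plus on N3, minus on N1. Neither end of the chain carries a carbon group.

What is the alkene as drawn? In `[CH2:9]=[C:4](C)OC` the double bond joins C4 to C9. Both groups stand on C4, the methoxy group through its oxygen and the methyl group through its carbon. C9 is a methylene end. This molecule carries no formal charge.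

Which atoms meet? C2 meets the methylene end, C9, and C2-C9 forms. N1 meets the carbon with the two groups, C4, and N1-C4 forms. These are two new bonds in the same step. C2-N3 drops to a double bond, and C9-C4 drops to a single bond. At the saddle point the reacting atoms form a ring of five atoms.

What is new in `CO[C@:4]1(C)[CH2:9][CH:2]=[N:3][NH:1]1`? It holds a five-membered ring, closed by the two new bonds. C4 now bears the methoxy group, the methyl group, N1 and C9, and it is a stereocentre, drawn with one configuration. C9 is now a ring methylene between C4 and C2. C2 and N1 each keep their hydrogen, and the formal charges are gone.

In this class two molecules meet at the saddle point; level, geometries and harmonic frequencies: B3LYP-D3(BJ)/def2-SVP, gas phase; both barriers count from the separated molecules. Added here is the change in zero-point energy, the energy that a molecule's vibrations keep even at absolute zero. A correction of +1.1 kcal/mol leads from 6.2 kcal/mol in electronic energy to 7.3 kcal/mol with zero-point energy. Over 176 counted reactions of the class: a median of +1.4 kcal/mol, +0.8 kcal/mol to +1.6 kcal/mol for four in five. Among these reactions a correction of +1.4 kcal/mol brought the electronic barrier to the one with zero-point energy, within a margin of 0.6 kcal/mol, in at least four cases in five. Here: 6.2 kcal/mol plus 1.4 kcal/mol makes 7.6 kcal/mol, against 7.3 kcal/mol computed: 0.3 kcal/mol apart, inside the margin.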